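The ring of atoms in which the bonds change has six members at the saddle point of `Br[C:5]([CH:1]=[CH2:9])=[CH2:8].CSC1=CC(=O)[CH:2]=[CH:6]C1=O>>CSC1=CC(=O)[C@H:2]2[CH2:8][C:5](Br)=[CH:1][CH2:9][C@H:6]2C1=O`: C8, C5, C1 and C9 from `[CH2:9]=[CH:1][C:5](=[CH2:8])Br`, C6 and C2 from `CSC1=CC(=O)[CH:2]=[CH:6]C1=O`. The first molecule is an open chain of four carbons with bromine on C5, and its two ends, C8 and C9, are methylene carbons. The second is a six-membered ring with two carbonyl groups and a methylthio group; C6 and C2 share the double bond that stands apart from the sulfur-bearing carbon. Two bonds form, C9-C6 and C8-C2. C1-C5 rises to a double bond. C9-C1 drops to a single bond, C5-C8 drops to a single bond and C6-C2 drops to a single bond. The product `CSC1=CC(=O)[C@H:2]2[CH2:8][C:5](Br)=[CH:1][CH2:9][C@H:6]2C1=O` holds a second six-membered ring, fused to the first along C6-C2, and bromine stays on C5. The step drawn here, read from left to right, is a Diels-Alder reaction. The saddle point is endo: the rest of the ring that holds C6 and C2 points towards C1 and C5. The saddle point and the minima on both sides were optimised at B3LYP-D3(BJ)/def2-SVP in the gas phase, and every other level named below is a single point on those geometries. How high is the barrier at the geometry's own level, what does each other level give, and how far does each stand from the first?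

Unless something else is named, an energy here is an electronic energy at B3LYP-D3(BJ)/def2-SVP in the gas phase and a barrier is counted from the separated molecules. The optimised saddle point stands at a 5.3 kcal/mol barrier in electronic energy above the separated molecules at B3LYP-D3(BJ)/def2-SVP in the gas phase. The first single point yields a 20.3 kcal/mol barrier in electronic energy above the separated molecules at B3LYP/def2-SVP//B3LYP-D3(BJ)/def2-SVP in the gas phase. The second returns a 3.6 kcal/mol barrier in electronic energy above the separated molecules at PBE0-D3(BJ)/def2-SVP//B3LYP-D3(BJ)/def2-SVP in the gas phase. The third comes out at a 6.9 kcal/mol barrier in electronic energy above the separated molecules at PBE0-D3(BJ)/def2-TZVP//B3LYP-D3(BJ)/def2-SVP in the gas phase. The last of the series yields a 10.1 kcal/mol barrier in electronic energy above the separated molecules at ωB97X-D/def2-SVP//B3LYP-D3(BJ)/def2-SVP in the gas phase.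

What do the two ends of the step show, with two new bonds in the product? The geometry's own level places the product at a reaction energy that comes to -44.6 kcal/mol in electronic energy between the separate, relaxed molecules of the two sides at B3LYP-D3(BJ)/def2-SVP in the gas phase. The single points, in the same order, begin with a reaction energy that comes to -35.3 kcal/mol in electronic energy between the separate, relaxed molecules of the two sides at B3LYP/def2-SVP//B3LYP-D3(BJ)/def2-SVP in the gas phase. Next stands a reaction energy that comes to -55.4 kcal/mol in electronic energy between the separate, relaxed molecules of the two sides at PBE0-D3(BJ)/def2-SVP//B3LYP-D3(BJ)/def2-SVP in the gas phase. The third entry is a reaction energy that comes to -48.5 kcal/mol in electronic energy between the separate, relaxed molecules of the two sides at PBE0-D3(BJ)/def2-TZVP//B3LYP-D3(BJ)/def2-SVP in the gas phase. The series closes with a reaction energy that comes to -53.4 kcal/mol in electronic energy between the separate, relaxed molecules of the two sides at ωB97X-D/def2-SVP//B3LYP-D3(BJ)/def2-SVP in the gas phase.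

How far, then, does each barrier lie from the one at the geometry's own level? The dispersion term has a shift of its own: at B3LYP-D3(BJ)/def2-SVP, in electronic energy, the D3(BJ) dispersion term lowers the barrier, counted from the separated molecules, by 15.0 kcal/mol. Three shifts between levels remain, taken in the order used for the barriers. To begin, set against B3LYP-D3(BJ)/def2-SVP, PBE0-D3(BJ)/def2-SVP//B3LYP-D3(BJ)/def2-SVP lowers the barrier, counted from the separated molecules, by 1.7 kcal/mol; both barriers are in electronic energy in the gas phase. For the same saddle point with the next basis set, set against B3LYP-D3(BJ)/def2-SVP, PBE0-D3(BJ)/def2-TZVP//B3LYP-D3(BJ)/def2-SVP raises the barrier, counted from the separated molecules, by 1.6 kcal/mol; both barriers are in electronic energy in the gas phase. Finally, set against B3LYP-D3(BJ)/def2-SVP, ωB97X-D/def2-SVP//B3LYP-D3(BJ)/def2-SVP raises the barrier, counted from the separated molecules, by 4.8 kcal/mol; both barriers are in electronic energy in the gas phase.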